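`C[O:4][C:9](C)(O)[NH:7][OH:5]`

Look at what hangs on the two centres. C9 carries a methyl group, a hydroxyl group, the methoxy oxygen O4 and the nitrogen N7. N7 carries one hydrogen and the hydroxyl oxygen O5. The reaction as drawn is `C[O:4][C:9](C)(O)[NH:7][OH:5]>>C[O:4][NH:7][C:9](C)(O)[OH:5]`. Compare the two sides and the methoxy oxygen has moved from carbon to nitrogen, while the hydroxyl oxygen on nitrogen has moved to carbon. C9 keeps its methyl group, its other hydroxyl group and its link to nitrogen. N7-O4 and C9-O5 form; N7-O5 and C9-O4 break. All four bonds belong to one step, and the reacting atoms C9, O4, N7 and O5 form a ring of four atoms at the transition state.

The forecaster reasoned that N7-O5 was the weak bond of the pair and C9-O4 the strong one. It reasoned that N7-O5 should stretch first while O5 began to bridge toward C9. The forecaster expected C9-O4 to give way only once O5 was largely bonded to C9. Such a sequence should give a path in two stages through one saddle. The forecaster judged that the saddle should sit roughly midway and be central. It reasoned that a four-centre exchange should carry a high barrier, and that the weak nitrogen-oxygen bond should bring it down somewhat.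

Now the calculation. Unless something else is named, an energy here is an electronic energy at B3LYP-D3(BJ)/def2-SVP in the gas phase, and a barrier is counted from the minimum at the reactant end of the path. The bond orders are of Wiberg's kind, in the IAO basis and the charges are IAO charges. Take the two oxygens, O4 and O5: 4% into the stretch of the path in which the bonds change, the electronic energy at B3LYP-D3(BJ)/def2-SVP in the gas phase stands at 24.1 kcal/mol above the minimum at the reactant end of the path; N7-O4 is 2.22 Å long (bond order 0.04), C9-O5 is 2.27 Å long (0.02), N7-O5 is 1.50 Å long (0.93), C9-O4 is 1.69 Å long (0.75).

Where does the transition state lie? The transition state comes at 50% of the stretch of the path in which the bonds change. For its position by bond order, the blind forecast that the transition state would be central holds: the four forming and breaking bonds have made 49% of their change in bond order at the transition state, on average: by that measure (under 40% early, over 60% late) it is central; where it lies on the way, in per cent of the stretch, is another measure. As for the shape of the whole path, the blind forecast that the path would run in two stages does not hold: the path has a single stage.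

Do the two bonds on C9 change together or one after the other? Along the path C9-O4 changes before C9-O5. The forecaster's guess that C9-O4 would give way only once O5 was largely bonded to C9 does not hold. The blind forecast that N7-O5 would change before C9-O4 along the path has the numbers leaning against it: the bond orders early in the stretch put C9-O4 ahead, though not by enough on every measure for a firm call.

How high is the saddle? The climb comes out as a barrier of 76.1 kcal/mol in electronic energy above the minimum at the reactant end of the path at ωB97M-V/def2-TZVP//B3LYP-D3(BJ)/def2-SVP in the gas phase. The path's own profile has a barrier of 68.3 kcal/mol in electronic energy above the minimum at the reactant end of the path at B3LYP-D3(BJ)/def2-SVP in the gas phase. The blind forecast of 48.0 kcal/mol for the barrier in electronic energy above the minimum at the reactant end of the path at B3LYP-D3(BJ)/def2-SVP in the gas phase lies 20.3 kcal/mol under the calculated value.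

Now for N7 and C9: 100% into the stretch of the path in which the bonds change, the electronic energy at B3LYP-D3(BJ)/def2-SVP in the gas phase stands at 14.8 kcal/mol above the minimum at the reactant end of the path; N7-O4 is 1.53 Å long (bond order 0.91), C9-O5 is 1.60 Å long (0.82), N7-O5 is 2.19 Å long (0.05), C9-O4 is 2.30 Å long (0.01). At 100% of that stretch the path is not yet at its end: the energy there lies 17.9 kcal/mol above the minimum at the product end of the path. The calculation gives a reaction energy in electronic energy between the minima at the two ends of the path at B3LYP-D3(BJ)/def2-SVP in the gas phase that comes to -3.1 kcal/mol.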